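How high is the barrier of the step drawn below, and what does that number stand for? In `C[CH2:1][OH:6].CC(C)C[C:3](C(F)F)=[O:8]>>C[CH:1]=[O:6].CC(C)C[C@@H:3](C(F)F)[OH:8]`, C1 carries a methyl group, H1 and O6, and O6 carries H6. On the other partner, C3 carries the carbonyl oxygen O8, a difluoromethyl group and an isobutyl group. As drawn, from left to right, this step is an uncatalysed transfer of two hydrogens from an alcohol to a carbonyl group. As drawn, H1-C1 and O6-H6 break, while H1-C3 and H6-O8 form. C1-O6 rises to a double bond, and C3-O8 drops to a single bond.

The forecaster reasoned that ethanol and an ordinary dialkyl ketone would exchange hydrogens slightly uphill. It expected the difluoromethyl group to destabilise the carbonyl at C3, and it reasoned that this would tip the balance to the downhill side. For the barrier, the forecaster argued that hydride loss from a saturated carbon would be intrinsically expensive. It thought the gas phase would leave the developing charge separation unstabilised. It expected the difluoromethyl group to help at C3, but it judged that the barrier would stay costly.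

The setting, unless another is named: electronic energy, ωB97M-V/def2-TZVP//B3LYP-D3(BJ)/def2-SVP, the gas phase, with a barrier measured from the separated molecules. The calculation gives a barrier that comes to 27.8 kcal/mol above the separated molecules, in electronic energy at ωB97M-V/def2-TZVP//B3LYP-D3(BJ)/def2-SVP in the gas phase. The blind forecast of 40.0 kcal/mol for the barrier in electronic energy above the separated molecules at ωB97M-V/def2-TZVP//B3LYP-D3(BJ)/def2-SVP in the gas phase lies 12.2 kcal/mol over the calculated value.

The first correction leads to a barrier that comes to 25.0 kcal/mol above the separated molecules, in electronic energy with zero-point energy at ωB97M-V/def2-TZVP//B3LYP-D3(BJ)/def2-SVP in the gas phase. Thermal terms then bring a barrier that comes to 24.2 kcal/mol above the separated molecules, in enthalpy at ωB97M-V/def2-TZVP//B3LYP-D3(BJ)/def2-SVP in the gas phase. The free energy of activation is the difference in free energy between the saddle point and the separated molecules, the quantity that governs the rate constant. The harmonic treatment yields a barrier that comes to 37.9 kcal/mol above the separated molecules, in free energy (harmonic, 1 atm) at ωB97M-V/def2-TZVP//B3LYP-D3(BJ)/def2-SVP in the gas phase. Handling the low modes separately yields a barrier that comes to 38.3 kcal/mol above the separated molecules, in free energy (low modes after Grimme, 1 atm) at ωB97M-V/def2-TZVP//B3LYP-D3(BJ)/def2-SVP in the gas phase. A change of standard state takes the harmonic treatment to a barrier that comes to 36.1 kcal/mol above the separated molecules, in free energy (harmonic, 1 M) at ωB97M-V/def2-TZVP//B3LYP-D3(BJ)/def2-SVP in the gas phase. The same change takes the low-mode treatment to a barrier that comes to 36.4 kcal/mol above the separated molecules, in free energy (low modes after Grimme, 1 M) at ωB97M-V/def2-TZVP//B3LYP-D3(BJ)/def2-SVP in the gas phase.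

Where the step leads comes last. The geometry level yields a reaction energy that comes to -1.3 kcal/mol between the minima at the two ends of the path, in electronic energy at B3LYP-D3(BJ)/def2-SVP in the gas phase. The path's ends show a reaction energy that comes to -1.8 kcal/mol between the minima at the two ends of the path, in electronic energy at ωB97M-V/def2-TZVP//B3LYP-D3(BJ)/def2-SVP in the gas phase. The free molecules show a reaction energy that comes to -3.2 kcal/mol between the separate, relaxed molecules of the two sides, in electronic energy at ωB97M-V/def2-TZVP//B3LYP-D3(BJ)/def2-SVP in the gas phase. The blind forecast of -3.0 kcal/mol for the reaction energy in electronic energy between the separate, relaxed molecules of the two sides at ωB97M-V/def2-TZVP//B3LYP-D3(BJ)/def2-SVP in the gas phase lies 0.2 kcal/mol over the calculated value and counts as a hit.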